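How far along its path does the saddle point of this step lie, and does it stand where the others of its class stand?

Let us begin at the reactant end of the path, where every bond is still as drawn in the two molecules. The whole step, with its labelled atoms, is `O=[C:3]=[CH:8]F.CO[C:5](OC)=[CH2:2]>>CO[C:5]1(OC)[C:3](=O)[C@@H:8](F)[CH2:2]1`. One molecule is the ketene `O=[C:3]=[CH:8]F`. Its central carbon, C3, carries the carbonyl oxygen and is double-bonded to C8. C8 carries one fluorine atom and one hydrogen atom. The other molecule is the alkene `CO[C:5](OC)=[CH2:2]`. Its C5 carries two methoxy groups and is double-bonded to C2, a methylene end with two hydrogen atoms. The other end of the path is the cyclobutanone `CO[C:5]1(OC)[C:3](=O)[C@@H:8](F)[CH2:2]1`.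

As drawn, from left to right, this step is a [2+2] cycloaddition of a ketene with an alkene to a cyclobutanone.

Now take the atoms one pair at a time, as you would with a pencil on the drawing. Two bonds form, and each joins the ketene to the alkene. C8-C2 forms between the carbon that bears the fluorine and the methylene end. C3-C5 forms between the carbonyl carbon and the carbon that bears the two methoxy groups. Next look at the two double bonds that take part. C8-C3 drops to a single bond, and C5-C2 drops to a single bond. Neither of these two connections is lost, so no bond breaks as drawn. The carbonyl double bond on C3 is drawn the same on both sides of the arrow.

Now walk around the product. Its ring holds four carbon atoms: C5, C3, C8 and C2, and then back to C5. The two new bonds lie on opposite edges of that ring, and the two old connections lie on the other edges. Each ring atom has its own substituents. C5 bears the two methoxy groups and stands next to the carbonyl carbon C3. C3 bears the carbonyl oxygen and stands next to C8. C8 bears the fluorine and a hydrogen, and it is the one stereocentre of the product, drawn with a single configuration. C2 bears two hydrogen atoms and stands between C8 and C5.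

The drawing gives us the two ends of the path. The saddle point between them has to come from the calculation.

A bond's progress is the share made of its change in Wiberg bond order from end to end of the path; the energies, electronic, in the gas phase, at B3LYP-D3(BJ)/def2-SVP, count from the complex of the two partners. The barrier comes to 21.1 kcal/mol, the reaction energy to -26.8 kcal/mol. The saddle point in numbers: C8-C2 2.42 Å (bond order 0.30) and C3-C5 1.78 Å (bond order 0.55). At the saddle point the two forming bonds have come 47% of their way on the mean; its class, 53 steps computed alike, has a median of 41%, with eight of ten from 26% to 49%: this step lies inside that span. These steps split at their median reaction energy, -28.4 kcal/mol: the more downhill half has its saddle points at a median of 30%, the other half at 47%: in this class the bonds have come less far at the saddle points of the more downhill steps; this step is of the less downhill half. Three classes, computed alike and ordered by their median reaction energies, each with that median and, behind it, the median of how far the bonds have come at its saddle points: a 1,3-dipolar cycloaddition of a nitrile sulfide to an alkyne, 205 steps: -75.4 kcal/mol, 18%; this step's class, 53 steps: -28.4 kcal/mol, 41%; a retro-hetero-Diels-Alder loss of carbon dioxide from a 3,6-dihydro-2-pyranone to a diene, 409 steps: -0.4 kcal/mol, 53%. Of every 100 steps of this step's class 0 have the bond in C8-C2's place further along at the saddle point, 100 the one in C3-C5's place, and in 0 the two are level or no call can be made; in this step C3-C5 is the further along.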